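In `O=c1cc(C(C)C)n([c:6]c1OC[CH:7]=[CH2:8])-c1cc(ccc1)-c1ccccc1>>O=c1c2OC[CH:7][CH2:8][c:6]2n(-c2cccc(-c3ccccc3)c2)c(c1)C(C)C`, C6 is a ring carbon bonded to the ring nitrogen and to the ring carbon that bears the allyloxy group. C6 carries no hydrogen and holds the radical centre of the reactant. The ring nitrogen bears an aryl group, and its other ring neighbour bears an isopropyl group. C7 and C8 are the alkene carbons of the allyl group, with C8 as the terminal methylene carbon. C8-C6 forms, and C8-C7 falls to a single bond. The product carries its unpaired electron on C7. What happens here is an attack of an aryl radical on an allyl group that closes a six-membered ring.

The forecaster pictured C6 as a very reactive sigma radical. Trading the alkene pi bond for a strong sigma bond should be strongly exothermic, so the transition state should be early. Such a transition state should have a long forming bond, and the ring constraint should do little to change that. The forecaster reasoned that the short tether would add to the electronic barrier. Freezing the rotations of the allyl chain should add a further cost in free energy.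

The alkene of the reactant shows C8-C7 at 1.32 Å at the path's reactant end. How far apart are the reacting carbons at the saddle point? The computed structure has C8-C6 measuring 2.35 Å in the transition state, alongside C8-C7 measuring 1.34 Å at the saddle point. The forecast of 2.30 Å for C8-C6 was 0.05 Å too short. The product has C8-C6 at 1.51 Å at the path's end and C8-C7 measuring 1.48 Å in the path's last minimum.

How high does the barrier lie? A neural network potential named OrbMol v2 produced energies and structures. The scale is gas-phase free energy (298 K, 1 atm, low modes treated after Grimme), from the reactant-side minimum. The calculation arrives at a barrier of 6.4 kcal/mol. The blind guess of 9.5 kcal/mol for the barrier ended up 3.1 kcal/mol too high. The energy balance of the step is a reaction energy of -36.6 kcal/mol between the path's two minima. A single starting conformer underlies the barrier. The potential imitates ωB97M-V with def2-TZVPD.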